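In `C[C@H](F)[CH:3]=[O+:6][BH3-:5]>>C[C@H](F)[CH2:3][O:6][BH2:5]`, a fluorine and a methyl group sit on the stereogenic carbon next to C3. As drawn, from left to right, this step is a hydride shift from boron to carbon in the Lewis adduct of a borane and a carbonyl compound. The reactant `[BH3-:5][O+:6]=[CH:3][C@H](C)F` is an aldehyde bound through its oxygen O6 to a borane unit: C3 carries one hydrogen and is doubly bonded to O6, and O6 carries B5, on which stand three hydrogens, H5 among them. As drawn, O6 bears a formal positive charge and B5 a formal negative charge. The product `[BH2:5][O:6][CH2:3][C@H](C)F` is an uncharged molecule in which O6 joins C3 to B5. C3 is now a methylene carbon bearing two hydrogens, and B5 bears two. The new bond on the product side is H5-C3, and the bond that is gone is B5-H5. C3-O6 drops to a single bond. Both levels are run on one set of geometries, from B3LYP-D3(BJ)/def2-SVP; electronic energies in the gas phase are used throughout; reaction energies are differences between the reactant and the product, each at its lowest located minimum. This step's reaction energy reads -42.9 kcal/mol at B3LYP-D3(BJ)/def2-SVP and -41.4 kcal/mol at B3LYP-D3(BJ)/def2-TZVP; the shift is +1.5 kcal/mol. Within the class, over 253 counted steps, shifts run from +0.3 kcal/mol to +1.5 kcal/mol in eight cases of ten, with a median of +1.1 kcal/mol; this step is among those counted and lies at the upper end of that span. As to a further step of the class, the estimate of the reaction energy at B3LYP-D3(BJ)/def2-TZVP is the value at B3LYP-D3(BJ)/def2-SVP plus 1.1 kcal/mol, with a margin of 0.8 kcal/mol, as far as that span reaches from the median; that margin is on the change of level alone. For this step the rule yields -42.9 kcal/mol plus 1.1 kcal/mol, that is -41.8 kcal/mol, against -41.4 kcal/mol at B3LYP-D3(BJ)/def2-TZVP, a gap of 0.4 kcal/mol, inside the margin.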